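`COC(=O)CC[C:2](=[O:9])[CH2:7][SiH3:4]>>COC(=O)CC[C:2]([O:9][SiH3:4])=[CH2:7]`

`C1COC(C[C:2](=[O:9])[CH2:7][SiH3:4])O1>>C1COC(C[C:2]([O:9][SiH3:4])=[CH2:7])O1`

Read from left to right, both reactions drawn here are of one class: each is a 1,3-shift of a silyl group from carbon to oxygen.

The single change between the two structures is one group: the (methoxycarbonyl)methyl member carries a (methoxycarbonyl)methyl group where the 1,3-dioxolan-2-yl member carries a 1,3-dioxolan-2-yl group. Each reactant is a ketone. C2 is the carbonyl carbon, double-bonded to O9, and on one side it holds the methylene carbon C7, which bears the silyl group through Si4. On its other side C2 holds a second methylene, and the changed group is attached to that methylene. So the group sits not on a reacting atom but on a neighbour of one: its attaching atom lies two bonds from C2. In the (methoxycarbonyl)methyl member it is a methylene ending in a methyl ester. In the 1,3-dioxolan-2-yl member it is a five-membered ring with two oxygens, joined through the ring carbon between them. In both reactions Si4-O9 forms and Si4-C7 breaks. C7-C2 rises to a double bond and C2-O9 drops to a single bond. Each product is a silyl enol ether: C7 is now a terminal methylene, and O9 links C2 to the silyl group.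

Gaps of 1.0 kcal/mol or less are left uncalled; the two barriers have the same kind of zero: the reactant at its lowest located minimum; the geometries come from B3LYP-D3(BJ)/def2-SVP for both levels; every barrier below is an electronic energy in the gas phase.

At B3LYP-D3(BJ)/def2-SVP the barrier is 32.2 kcal/mol for the (methoxycarbonyl)methyl member and 33.7 kcal/mol for the 1,3-dioxolan-2-yl member: the two lie 1.5 kcal/mol apart, and the (methoxycarbonyl)methyl member has the lower barrier.

The (methoxycarbonyl)methyl member comes to a barrier of 29.5 kcal/mol at B3LYP-D3(BJ)/def2-TZVP, the 1,3-dioxolan-2-yl member to one of 30.2 kcal/mol: the two lie 0.7 kcal/mol apart, too close to call.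

With the change of level the (methoxycarbonyl)methyl member's barrier moves by -2.7 kcal/mol and the 1,3-dioxolan-2-yl member's by -3.5 kcal/mol; the gap, the 1,3-dioxolan-2-yl member's barrier less the (methoxycarbonyl)methyl member's, goes from +1.5 kcal/mol to +0.7 kcal/mol: a move of 0.8 kcal/mol.

Taking the counted pairs of the class together, 196 pairs of 185 reactions, a single barrier moves by a median of 1.6 kcal/mol, the gap of a pair by a median of 0.4 kcal/mol, signs left aside; eight of ten gaps stay within 0.7 kcal/mol; counted over the 127 pairs whose gap is called at B3LYP-D3(BJ)/def2-SVP: the same order at B3LYP-D3(BJ)/def2-TZVP in 115, the other order in none, too close to call in 12; the count takes in this pair too.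

Where a further pair of the class comes in, the gap at B3LYP-D3(BJ)/def2-TZVP is usually found within 0.7 kcal/mol of the gap at B3LYP-D3(BJ)/def2-SVP; the barriers themselves move at least twice as far: 1.6 kcal/mol in the median against 0.4 kcal/mol; how true either level is lies outside these numbers.

Worked on this pair: a move of 0.8 kcal/mol, beyond the allowance of 0.7 kcal/mol; the order of the two is called at B3LYP-D3(BJ)/def2-SVP and too close to call at B3LYP-D3(BJ)/def2-TZVP.

How often such an estimate holds was counted on some computed cases of the class; for further cases it may hold less often.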